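The question is which bonds change in the step `CO[B:2](OC)[CH2:8][C:3]#[CH:7].CC(=O)OC[CH:1]=[O:9]>>CO[B:2](OC)[O:9][C@H:1](COC(C)=O)[CH:7]=[C:3]=[CH2:8]`, in what sequence, and how high the barrier lies.

In the boron partner, B2 carries two methoxy groups and the methylene carbon C8. C8 is bonded to C3, and C3 is triple-bonded to the terminal carbon C7, which bears one hydrogen. In the other partner, C1 is the aldehyde carbon: it is double-bonded to O9 and bears a hydrogen and a methylene group that carries the acetate ester. As drawn, from left to right, this step is a propargylboration of an aldehyde, in which the far end of the triple bond takes the carbonyl carbon over a ring of six. Read from the drawing, C7-C1 forms, B2-O9 forms and C8-B2 breaks, while C3-C8 rises to a double bond, C3-C7 drops to a double bond and O9-C1 drops to a single bond.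

The forecaster reasoned that boron began and ended trivalent and that the path needed no discrete tetracoordinate intermediate, so it expected one stage. The forecaster argued that the lone pairs of the two methoxy groups would blunt the Lewis acidity of B2 and that this would push the barrier somewhat higher. The forecaster thought that C7 would bond to C1 first and that C8-B2 would lengthen only afterwards. The transition state should be central.

The level is B3LYP-D3(BJ)/def2-SVP in the gas phase and the energies are given in electronic energy, unless something else is named; a barrier is counted from the complex of the two partners. By bond order is meant the Wiberg bond order in the IAO basis, by charge the IAO charge.

The pairs of atoms to look at are C7-C1, B2-O9 and C8-B2: at 2% of the stretch of the path in which the bonds change the electronic energy at B3LYP-D3(BJ)/def2-SVP in the gas phase is 4.6 kcal/mol above the complex of the two partners, with C7-C1 at 2.86 Å (bond order 0.03), B2-O9 at 2.20 Å (0.16), C8-B2 at 1.62 Å (0.89).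

Where does the transition state lie? The transition state comes at 48% of the stretch of the path in which the bonds change. The blind forecast that the transition state would be central does not hold: the three forming and breaking bonds have made 36% of their change in bond order at the transition state, on average: by that measure (under 40% early, over 60% late) it is early; where it lies on the way, in per cent of the stretch, is another measure.

How high is the saddle point? With the energies taken again on the same geometries, the calculation assigns the step a barrier in electronic energy above the complex of the two partners at ωB97M-V/def2-TZVP//B3LYP-D3(BJ)/def2-SVP in the gas phase that comes to 15.3 kcal/mol. The path itself has a barrier in electronic energy above the complex of the two partners at B3LYP-D3(BJ)/def2-SVP in the gas phase that comes to 11.8 kcal/mol. The blind forecast of 19.0 kcal/mol for the barrier in electronic energy above the complex of the two partners at B3LYP-D3(BJ)/def2-SVP in the gas phase was 7.2 kcal/mol too high.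

Do the bonds change together or one after the other? Along the path B2-O9 changes before C8-B2. The blind forecast that C7-C1 would change before C8-B2 along the path stays open: the calculation does not settle it. As for the shape of the path, the forecast that the path would run in one stage holds: along the path the bonds change in one stage.

Following the path onward, the bonds to read are again C7-C1, B2-O9 and C8-B2: at 97% of the stretch of the path in which the bonds change the electronic energy at B3LYP-D3(BJ)/def2-SVP in the gas phase is 20.6 kcal/mol below the complex of the two partners, with C7-C1 at 1.54 Å (bond order 0.94), B2-O9 at 1.38 Å (1.06), C8-B2 at 2.36 Å (0.11).

At 97% of that stretch the path is not yet at its end: the energy there lies 18.5 kcal/mol above the minimum at the product end of the path. The calculation gives for the step a reaction energy of -39.1 kcal/mol in electronic energy between the minima at the two ends of the path at B3LYP-D3(BJ)/def2-SVP in the gas phase.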